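Draw both reactions side by side and the dipole is the same in each: `CC(C)/[CH:1]=[S+:3]/[O-:7]`, with an isopropyl group on C1, sulfur next to it as S3, and oxygen at the end as O7. Its partner is a terminal alkene, `C=CC1CC1` in one reaction and `C=CCCC` in the other. With labels, the cyclopropyl case is `CC(C)/[CH:1]=[S+:3]/[O-:7].C1CC1[CH:6]=[CH2:4]>>CC(C)[C@@H:1]1[S:3][O:7][CH2:4][C@H:6]1C1CC1`. C1-C6 forms and O7-C4 forms, and a ring of five atoms closes through C1, S3, O7, C4 and C6. The one change is the group on C6: a cyclopropyl ring in one member, a propyl chain in the other. That group sits directly on an atom that picks up a new bond, and C4 at the other alkene end is a plain methylene in both.

The forecaster reasoned that a propyl group would give the alkene only a mild inductive push. The forecaster thought that the bent bonds of a cyclopropyl ring would conjugate with the double bond and push its occupied orbital up further. The forecaster pictured the dipole as the electron-poor partner and expected a more electron-rich alkene to reach the transition state more easily. The forecaster judged that the same conjugation would also steady the free alkene, and that some of this would be lost as C6 became tetrahedral. The forecaster concluded that the orbital effect would win narrowly and that the cyclopropyl member would have the lower barrier. The forecaster guessed a figure for the gap between the two.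

The level is ωB97M-V/def2-TZVP//B3LYP-D3(BJ)/def2-SVP in the gas phase and the energies are given in electronic energy, unless something else is named; a barrier is counted from the separated molecules. On the order of the two barriers, the blind forecast that the cyclopropyl member would have the lower barrier does not hold: the barrier in electronic energy above the separated molecules at ωB97M-V/def2-TZVP//B3LYP-D3(BJ)/def2-SVP in the gas phase for the propyl member, 21.8 kcal/mol, is lower than that for the cyclopropyl member, 23.4 kcal/mol. The blind forecast of 1.2 kcal/mol for the gap by which the cyclopropyl member would lie below the other, both barriers taken in electronic energy above the separated molecules at ωB97M-V/def2-TZVP//B3LYP-D3(BJ)/def2-SVP in the gas phase, came out 2.8 kcal/mol too large. Set side by side, the barrier in electronic energy above the separated molecules at ωB97M-V/def2-TZVP//B3LYP-D3(BJ)/def2-SVP in the gas phase of the propyl member lies 1.6 kcal/mol below that of the cyclopropyl member.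

Now for the two new bonds in each transition state. For what follows, the bond orders are of Wiberg's kind, in the IAO basis and the charges are IAO charges, at B3LYP-D3(BJ)/def2-SVP. Taking the cyclopropyl member and then the propyl one, C1-C6 and O7-C4 are about equally far along at the transition state of the cyclopropyl member, and C1-C6 and O7-C4 are about equally far along at the transition state of the propyl member. Placed along the path, the transition state is early in both members. Across the reacting atoms, the two members are about the same in the mean share of their change in bond order that the two forming bonds have made, the charge on C1, the charge on O7, the charge on C6, the charge on C4 and the synchronicity, all at the transition state. At the far end of the step, the reaction energy in electronic energy between the separate, relaxed molecules of the two sides at ωB97M-V/def2-TZVP//B3LYP-D3(BJ)/def2-SVP in the gas phase for the cyclopropyl member, -35.2 kcal/mol, and that for the propyl member, -36.1 kcal/mol, are about the same. A last look goes to the barriers on the geometry's own footing: the barrier in electronic energy above the separated molecules at B3LYP-D3(BJ)/def2-SVP in the gas phase for the propyl member, 11.0 kcal/mol, is lower than that for the cyclopropyl member, 12.2 kcal/mol.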